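The forecaster thought at once of a ring closure in a single act, in which a four-carbon chain and a carbonyl group would meet end to end. The structures set the frame. In `N#C/[CH:5]=[CH:9]/[CH:3]=[CH2:8].C1CC1[CH:4]=[O:7]>>N#C[C@@H:5]1[CH:9]=[CH:3][CH2:8][O:7][C@@H:4]1C1CC1` the chain runs from C5, which bears the cyano group, through C9 and C3 to the methylene end C8. The aldehyde offers C4, which carries the cyclopropyl ring, and O7. C5-C4 forms and C8-O7 forms, C9-C3 rises to a double bond while C5-C9, C3-C8 and C4-O7 drop to single bonds, and a six-membered ring with one oxygen atom results. For the names used from now on, partner A is `[CH2:8]=[CH:3]/[CH:9]=[CH:5]/C#N`, which bears C3, C5, C8 and C9, and partner B is `[O:7]=[CH:4]C1CC1`, which bears C4 and O7.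

How high should the barrier be? The forecaster reasoned that the cyano group would pull density out of the chain and that a carbonyl group would be a poor donor. It reasoned that neither pairing of frontier orbitals would then stand out. The forecaster argued that an aldehyde should be reluctant to react this way because it would have to give up part of a strong carbon-oxygen double bond. The cyclopropyl group was expected to help only mildly. The forecaster concluded that the barrier should be high for a ring closure of this kind.

How long should the two new bonds be at the saddle point? The forecaster expected them to form unevenly. It reasoned that the carbonyl carbon would carry the largest share of the accepting orbital and that the cyano group would steady radical character at the neighbouring chain carbon. The carbon-carbon contact was therefore expected to be the shorter one, and the oxygen was expected to stay further from the methylene end.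

Where on the path should the saddle point lie? The forecaster reasoned that the new bonds would be only partly made while the old pi bonds would be only partly undone. It assumed that the reaction would release little or no energy, and it concluded that the saddle point should be central.

Now the geometry. The reacting atoms form a ring of six atoms in an endo arrangement, and the path runs in one stage. The optimised saddle point has C5-C4 measuring 2.15 Å at the transition state. On this carbon-carbon distance, the forecast of 2.05 Å for C5-C4 came out 0.10 Å too short, which counts as a hit.

The other closing contact appears as C8-O7 measuring 1.87 Å. The forecast of 2.25 Å for C8-O7 came out 0.38 Å too long.

Next the energy, and its conventions come with it: the level is ωB97M-V/def2-TZVP//B3LYP-D3(BJ)/def2-SVP in the gas phase and the energies are given in electronic energy, unless something else is named; a barrier is counted from the separated molecules. The calculation finds a barrier of 27.5 kcal/mol in electronic energy above the separated molecules at ωB97M-V/def2-TZVP//B3LYP-D3(BJ)/def2-SVP in the gas phase. The blind forecast of 29.0 kcal/mol for the barrier in electronic energy above the separated molecules at ωB97M-V/def2-TZVP//B3LYP-D3(BJ)/def2-SVP in the gas phase came out 1.5 kcal/mol too high, which counts as a hit.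

What remains is the place of the saddle point on the path. A word on the yardstick: bond orders are Wiberg bond orders in the IAO basis and charges are IAO charges, at B3LYP-D3(BJ)/def2-SVP. By that yardstick C5-C4 has covered 41% of the way to its product bond order at the transition state, and C8-O7 has covered 48% of the way to its product bond order. As for the position, the blind forecast that the transition state would be central holds: this is a central transition state.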